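Before trusting any picture of this rearrangement, it is worth asking what the drawing alone tells us. The reactant `C[C:8]1([NH2:5])[NH+]=[C-:1][N:2]=[C:9]1N` is a five-membered ring. C8 is a saturated ring carbon that bears a methyl group and the amino nitrogen N5. On one side C8 is joined to a protonated ring nitrogen, which in turn is double-bonded to C1, a ring carbon drawn with a negative formal charge and no substituent. On the other side C8 is joined to C9, which bears a second amino group and is double-bonded to N2. N2 links C9 and C1.

The product `C[c:8]1[nH][c:1]([NH2:5])[n:2][c:9]1N` keeps the ring and the methyl group on C8, but the amino group N5 now sits on C1. So C1-N5 forms and C8-N5 breaks. The amino group has to cross the ring from C8 to C1, and the reacting atoms form a ring of four atoms at the transition state.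

What has to be known? How high is the climb? Where on the path does the transition state lie? How do C1-N5 and C8-N5 stand there, and how do they stand further on toward the product? Is there any stop on the way?

Two conventions are needed to read what comes: bond orders are Wiberg bond orders in the IAO basis and charges are IAO charges. For the energies, the level is B3LYP-D3(BJ)/def2-SVP in the gas phase and the energies are given in electronic energy, unless something else is named; a barrier is counted from the minimum at the reactant end of the path.

On the question of a stop, the path runs in one stage.

Now to the top of the path. The thing to look at in the molecule there is the amino nitrogen N5 and its two carbon neighbours, the one it is leaving and the one it is reaching. The calculation finds that at 47% of the stretch of the path in which the bonds change the electronic energy at B3LYP-D3(BJ)/def2-SVP in the gas phase is 74.9 kcal/mol above the minimum at the reactant end of the path, with C1-N5 at 1.68 Å (bond order 0.82), C8-N5 at 1.95 Å (0.49). As for the place of the saddle point, the transition state lies at 47% of the stretch of the path in which the bonds change. A sceptic will also want each of the two bonds dated separately. For the new bond, C1-N5 reaches half of its change at 27% of that stretch. For the old bond, C8-N5 reaches half of its change at 46% of that stretch.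

The height of this top is the cost of the step, and the path's own level gives a barrier of 74.9 kcal/mol in electronic energy above the minimum at the reactant end of the path at B3LYP-D3(BJ)/def2-SVP in the gas phase. How far does that number depend on the method? A single-point energy on the same geometries returns a barrier of 73.5 kcal/mol in electronic energy above the minimum at the reactant end of the path at ωB97M-V/def2-TZVP//B3LYP-D3(BJ)/def2-SVP in the gas phase.

What remains is the far side of the top. The quantity to watch next is the distance from N5 to its old partner C8, beside the length of its bond to C1. Computed on the product side, at 75% of the stretch of the path in which the bonds change the electronic energy at B3LYP-D3(BJ)/def2-SVP in the gas phase is 54.2 kcal/mol above the minimum at the reactant end of the path, with C1-N5 at 1.55 Å (bond order 0.94), C8-N5 at 2.43 Å (0.11).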